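The ring of atoms in which the bonds change is the place to begin, and the reaction as drawn, `COC[N:1]=[N+:9]=[N-:5].CC(C)[C:4](C)=[CH2:8]>>COC[N:1]1[N:9]=[N:5][C@@:4](C)(C(C)C)[CH2:8]1`, names its members. At the saddle point N1, N9, N5, C4 and C8 form a ring of five atoms. As drawn, from left to right, this step is a 1,3-dipolar cycloaddition of an azide to an alkene. N1 carries the methoxymethyl group and N5 is the terminal nitrogen of the three-nitrogen chain. On the other partner, C4 carries a methyl group and an isopropyl group, and C8 is a methylene end. From the drawn structures, N1-C8 forms and N5-C4 forms. N1-N9 drops to a single bond and C8-C4 drops to a single bond.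

Two quantities are open here. How high is the barrier to this ring closure, and what is the energy of the product relative to the two separate molecules? A further question concerns the level: how do the answers read when the energy of each structure is evaluated by other methods? The discussion concerns this one saddle point and these levels. The saddle point and the minima on both sides were optimised at B3LYP-D3(BJ)/def2-SVP, and every other level named below is a single point on those structures.

Here the level is B3LYP-D3(BJ)/def2-SVP in the gas phase, energies are told in electronic energy and a barrier is measured from the separated molecules, save where something else is named. The geometry's own level gives a barrier that comes to 14.1 kcal/mol in electronic energy above the separated molecules at B3LYP-D3(BJ)/def2-SVP in the gas phase. For the step as a whole the calculation finds a reaction energy that comes to -31.4 kcal/mol in electronic energy between the separate, relaxed molecules of the two sides at B3LYP-D3(BJ)/def2-SVP in the gas phase. Each shift below is counted against that barrier.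

Two of the remaining levels use one basis set, and they come next. What does PBE0-D3(BJ)/def2-TZVP give on these structures? On those geometries the calculation yields a barrier that comes to 18.2 kcal/mol in electronic energy above the separated molecules at PBE0-D3(BJ)/def2-TZVP//B3LYP-D3(BJ)/def2-SVP in the gas phase. Between the two sides of the reaction there stands a reaction energy that comes to -32.8 kcal/mol in electronic energy between the separate, relaxed molecules of the two sides at PBE0-D3(BJ)/def2-TZVP//B3LYP-D3(BJ)/def2-SVP in the gas phase. With B3LYP-D3(BJ)/def2-SVP as the reference, PBE0-D3(BJ)/def2-TZVP//B3LYP-D3(BJ)/def2-SVP gives a barrier, counted from the separated molecules, that is 4.1 kcal/mol higher, in electronic energy in the gas phase.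

The next level on that basis set is ωB97M-V/def2-TZVP. On the same geometries the calculation returns a barrier that comes to 20.8 kcal/mol in electronic energy above the separated molecules at ωB97M-V/def2-TZVP//B3LYP-D3(BJ)/def2-SVP in the gas phase. For the two sides it returns a reaction energy that comes to -33.9 kcal/mol in electronic energy between the separate, relaxed molecules of the two sides at ωB97M-V/def2-TZVP//B3LYP-D3(BJ)/def2-SVP in the gas phase. With B3LYP-D3(BJ)/def2-SVP as the reference, ωB97M-V/def2-TZVP//B3LYP-D3(BJ)/def2-SVP gives a barrier, counted from the separated molecules, that is 6.7 kcal/mol higher, in electronic energy in the gas phase.

The last two levels use a second basis set. Where does ωB97X-D/6-311+G(d,p) place the saddle point? On the same geometries the answer is a barrier that comes to 19.8 kcal/mol in electronic energy above the separated molecules at ωB97X-D/6-311+G(d,p)//B3LYP-D3(BJ)/def2-SVP in the gas phase. The two sides are separated by a reaction energy that comes to -34.9 kcal/mol in electronic energy between the separate, relaxed molecules of the two sides at ωB97X-D/6-311+G(d,p)//B3LYP-D3(BJ)/def2-SVP in the gas phase. With B3LYP-D3(BJ)/def2-SVP as the reference, ωB97X-D/6-311+G(d,p)//B3LYP-D3(BJ)/def2-SVP gives a barrier, counted from the separated molecules, that is 5.7 kcal/mol higher, in electronic energy in the gas phase.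

And M06-2X/6-311+G(d,p), on those structures and that basis set? On those geometries it yields a barrier that comes to 19.8 kcal/mol in electronic energy above the separated molecules at M06-2X/6-311+G(d,p)//B3LYP-D3(BJ)/def2-SVP in the gas phase. Across the reaction it returns a reaction energy that comes to -35.1 kcal/mol in electronic energy between the separate, relaxed molecules of the two sides at M06-2X/6-311+G(d,p)//B3LYP-D3(BJ)/def2-SVP in the gas phase. With B3LYP-D3(BJ)/def2-SVP as the reference, M06-2X/6-311+G(d,p)//B3LYP-D3(BJ)/def2-SVP gives a barrier, counted from the separated molecules, that is 5.7 kcal/mol higher, in electronic energy in the gas phase.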